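`CCC[C@H:1]([CH:2]=[CH2:7])[O:6][C:3](C)=[NH:5]`

Notes to self on what "the barrier" means for one saddle point. Start with the ring. Its six atoms are C1, C2, C7, N5, C3 and O6, and in the reactant it is still open: the gap lies between N5 and C7. The reaction as drawn: `CCC[C@H:1]([CH:2]=[CH2:7])[O:6][C:3](C)=[NH:5]>>CCC/[CH:1]=[CH:2]/[CH2:7][NH:5][C:3](C)=[O:6]`.

As drawn, from left to right, this step is a [3,3]-sigmatropic rearrangement of an allylic imidate to an amide (the Overman type).

Reading the left side: C1 carries the propyl chain and is bonded to O6 and to C2. C2 and C7 share a double bond, and C7 is the terminal methylene. O6 is also bonded to C3, which bears a methyl group and a double bond to N5, and N5 carries one hydrogen. The propyl chain and the methyl group stand outside the ring. C1 is a stereocentre in the reactant, and the product has none; its new double bond is drawn trans.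

Going across the arrow, N5-C7 forms and O6-C1 breaks. C3-O6 rises to a double bond, C1-C2 rises to a double bond, N5-C3 drops to a single bond and C2-C7 drops to a single bond. In the product, C7 is a methylene between C2 and N5, and C3 is the amide carbon, bonded to both N5 and O6. The transition state has the six ring atoms in a chair.

So, the open questions. How high does this saddle point stand above the reactant? Which number does it carry when the structures stay put and the method changes? And what does a continuum solvent do to it?

Unless something else is named, an energy here is an electronic energy at ωB97M-V/def2-TZVP on geometries from B3LYP-D3(BJ)/def2-SVP in the gas phase and a barrier is counted from the reactant at its lowest located minimum. On that convention the step carries a 39.9 kcal/mol barrier above the reactant at its lowest located minimum, in electronic energy at ωB97M-V/def2-TZVP//B3LYP-D3(BJ)/def2-SVP in the gas phase.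

Now keep the structures and swap the method.

With the saddle point and the minima on both sides kept as optimised at B3LYP-D3(BJ)/def2-SVP, the barrier in electronic energy above the reactant at its lowest located minimum in the gas phase comes to 35.1 kcal/mol at B3LYP-D3(BJ)/def2-SVP, 35.4 kcal/mol at B3LYP/6-31G(d), 42.4 kcal/mol at M06-2X/6-31G(d), 36.6 kcal/mol at PBE0-D3(BJ)/def2-TZVP and 39.9 kcal/mol at ωB97M-V/def2-TZVP.

Next, each level against the one that produced the geometry, one comparison at a time. To begin with, in electronic energy in the gas phase, the change from B3LYP-D3(BJ)/def2-SVP to B3LYP/6-31G(d)//B3LYP-D3(BJ)/def2-SVP moves the barrier, counted from the reactant at its lowest located minimum, by 0.3 kcal/mol: the two values count as about the same. The second comparison: in electronic energy in the gas phase, the change from B3LYP-D3(BJ)/def2-SVP to M06-2X/6-31G(d)//B3LYP-D3(BJ)/def2-SVP raises the barrier, counted from the reactant at its lowest located minimum, by 7.3 kcal/mol. The third: in electronic energy in the gas phase, the change from B3LYP-D3(BJ)/def2-SVP to PBE0-D3(BJ)/def2-TZVP//B3LYP-D3(BJ)/def2-SVP raises the barrier, counted from the reactant at its lowest located minimum, by 1.5 kcal/mol.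

Solvent comes last, with two continuum models for each of two solvents. The barrier, counted from the reactant at its lowest located minimum, falls by 2.4 kcal/mol on the way from the gas phase into a conductor-like polarizable continuum model of acetonitrile, at B3LYP-D3(BJ)/def2-SVP, in electronic energy. In the second model, the barrier, counted from the reactant at its lowest located minimum, falls by 2.4 kcal/mol on the way from the gas phase into the SMD (solvation model based on density) continuum model of acetonitrile, at B3LYP-D3(BJ)/def2-SVP, in electronic energy. Now the other solvent. The barrier, counted from the reactant at its lowest located minimum, falls by 1.3 kcal/mol on the way from the gas phase into a conductor-like polarizable continuum model of toluene, at B3LYP-D3(BJ)/def2-SVP, in electronic energy. In its second model, the barrier, counted from the reactant at its lowest located minimum, falls by 1.3 kcal/mol on the way from the gas phase into the SMD (solvation model based on density) continuum model of toluene, at B3LYP-D3(BJ)/def2-SVP, in electronic energy.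

Last note: where the step leads, from the reactant to the amide.

The step has a reaction energy of -22.6 kcal/mol between the minima at the two ends of the path, in electronic energy at ωB97M-V/def2-TZVP//B3LYP-D3(BJ)/def2-SVP in the gas phase.

The path has a reaction energy of -25.7 kcal/mol between the minima at the two ends of the path, in electronic energy at B3LYP-D3(BJ)/def2-SVP in the gas phase.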